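Start with what sits where in the drawing: `O=C/[CH:5]=[CH:1]/[CH2:8][S:9][C:3]#[N:2]>>O=C[C@@H:5]([N:2]=[C:3]=[S:9])[CH:1]=[CH2:8]`. On the left, C5 carries the formyl group and is double-bonded to C1. C1 is joined to C8, a methylene end that holds S9. S9 carries the cyano group, with C3 triple-bonded to N2. The formyl group therefore stands directly on the carbon that receives nitrogen, and the sulfur sits at the far end of the three-carbon chain.

As drawn, from left to right, this step is a [3,3]-sigmatropic rearrangement of an allylic cyanate or thiocyanate to an isocyanate or isothiocyanate.

Reading the two sides against each other, N2-C5 forms and S9-C8 breaks. In the drawn product, C1-C5 has dropped to a single bond and C8-C1 has risen to a double bond. N2-C3 drops to a double bond, and C3-S9 rises to a double bond. At the transition state the reacting atoms form a ring of six atoms, and the formyl group is s-cis.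

The forecaster reasoned that turning a thiocyanate into an isothiocyanate should run downhill by nature. It expected a cost against this, because the product would lose the conjugation of the formyl group with the double bond. The forecaster concluded that the step should still be downhill overall. For the climb, the forecaster pictured a transition state with some charge separation. Sulfur would carry partial negative charge and the three carbons would take on allyl-cation character. The forecaster argued that a formyl group on C5 would destabilise that cationic character and that the barrier should stand above that of the plain allyl thiocyanate.

For this step, unless the sentence names something else, read every energy as electronic energy at ωB97M-V/def2-TZVP on geometries from B3LYP-D3(BJ)/def2-SVP in the gas phase and every barrier as measured from the reactant at its lowest located minimum. The saddle point carries a barrier of 29.1 kcal/mol at ωB97M-V/def2-TZVP//B3LYP-D3(BJ)/def2-SVP in the gas phase, in electronic energy, above the reactant at its lowest located minimum. The blind forecast of 30.0 kcal/mol for the barrier in electronic energy above the reactant at its lowest located minimum at ωB97M-V/def2-TZVP//B3LYP-D3(BJ)/def2-SVP in the gas phase came out 0.9 kcal/mol too high, which counts as a hit.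

Zero-point energy is the vibrational energy that a molecule keeps even in its lowest state. With that term included, the step shows a barrier of 28.7 kcal/mol at ωB97M-V/def2-TZVP//B3LYP-D3(BJ)/def2-SVP in the gas phase, in electronic energy with zero-point energy, above the reactant at its lowest located minimum. Next in line stands a barrier of 28.2 kcal/mol at ωB97M-V/def2-TZVP//B3LYP-D3(BJ)/def2-SVP in the gas phase, in enthalpy, above the reactant at its lowest located minimum. The thermal treatment then gives a barrier of 30.1 kcal/mol at ωB97M-V/def2-TZVP//B3LYP-D3(BJ)/def2-SVP in the gas phase, in free energy (harmonic, 1 atm), above the reactant at its lowest located minimum. Treating the low modes differently gives a barrier of 29.6 kcal/mol at ωB97M-V/def2-TZVP//B3LYP-D3(BJ)/def2-SVP in the gas phase, in free energy (low modes after Grimme, 1 atm), above the reactant at its lowest located minimum. The change of standard state comes last among these, with a barrier of 29.6 kcal/mol at ωB97M-V/def2-TZVP//B3LYP-D3(BJ)/def2-SVP in the gas phase, in free energy (low modes after Grimme, 1 M), above the reactant at its lowest located minimum.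

The path ends at the isothiocyanate. The step has a reaction energy of -0.2 kcal/mol at ωB97M-V/def2-TZVP//B3LYP-D3(BJ)/def2-SVP in the gas phase, in electronic energy, between the minima at the two ends of the path. The calculation also shows a reaction energy of 0.2 kcal/mol at ωB97M-V/def2-TZVP//B3LYP-D3(BJ)/def2-SVP in the gas phase, in electronic energy, between the reactant and the product, each at its lowest located minimum. The geometry method gives a reaction energy of -6.7 kcal/mol at B3LYP-D3(BJ)/def2-SVP in the gas phase, in electronic energy, between the minima at the two ends of the path. The blind forecast of -8.0 kcal/mol for the reaction energy in electronic energy between the reactant and the product, each at its lowest located minimum at ωB97M-V/def2-TZVP//B3LYP-D3(BJ)/def2-SVP in the gas phase came out 8.2 kcal/mol too low.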